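`CC(N)[CH:3]1[CH2:9][CH:2]1[N:1]=[C:5]=N`

Student: When C2 leaves this cyclopropane, which of its bonds goes at what point of the path, and how high is the climb?

Tutor: Start with what is drawn. The reactant is `CC(N)[CH:3]1[CH2:9][CH:2]1[N:1]=[C:5]=N`. It holds a three-membered carbon ring made of C2, C3 and C9. C2 carries the nitrogen N1, and N1 is joined to C5, the central carbon of a chain that ends in a second nitrogen. C3 carries a side chain with a methyl group and an amino group. C9 is a plain methylene. The products are `CC(N)[CH:3]=[CH2:9]` and `[H]/N=[c:5]1\[n:1][cH:2]1`. So C2 gives up both ring partners: C2-C3 breaks and C2-C9 breaks. The two carbons left over stay joined, and C3-C9 rises to a double bond. C2 in turn finds C5, so C5-C2 forms, and a new three-membered ring of C2, N1 and C5 closes, with the outer nitrogen left outside it.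

A forecaster who saw only these structures reasoned as follows. The forecaster reasoned that two carbon-carbon single bonds are paid for with one pi bond and one new single bond in a small unsaturated ring, so the product side should lie high and the transition state should come late. The forecaster thought that N1 on C2 and the carbon C5 would ease the cost somewhat, yet it expected the barrier to stay large. The forecaster argued that C2-C3 is the more substituted ring bond and should therefore give way before C2-C9. From that sequence the forecaster pictured a path in two stages through a single transition state.

Now follow the path itself. Two conventions come before anything else: bond orders are Wiberg bond orders in the IAO basis and charges are IAO charges, and energies are given in electronic energy at B3LYP-D3(BJ)/def2-SVP in the gas phase, unless something else is named, and a barrier is counted from the minimum at the reactant end of the path.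

Look at the three bonds around C2 in the middle of the stretch: 51% into the stretch of the path in which the bonds change, the electronic energy at B3LYP-D3(BJ)/def2-SVP in the gas phase stands at 65.5 kcal/mol above the minimum at the reactant end of the path; C5-C2 is 1.50 Å long (bond order 0.80), C2-C3 is 2.04 Å long (0.33), C2-C9 is 1.70 Å long (0.71).

Where is the top? The transition state comes at 63% of the stretch of the path in which the bonds change. On its position: the blind forecast that the transition state would be late holds: judged by how far the bond changes have come, the transition state is late.

The climb to that point comes out as a 68.8 kcal/mol barrier in electronic energy above the minimum at the reactant end of the path at B3LYP-D3(BJ)/def2-SVP in the gas phase. A single-point energy on the same geometries yields a 67.5 kcal/mol barrier in electronic energy above the minimum at the reactant end of the path at ωB97M-V/def2-TZVP//B3LYP-D3(BJ)/def2-SVP in the gas phase. As for the height, the blind forecast of 48.0 kcal/mol for the barrier in electronic energy above the minimum at the reactant end of the path at B3LYP-D3(BJ)/def2-SVP in the gas phase lies 20.8 kcal/mol under the calculated value.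

Next, the sequence of the two ring bonds. C2-C3 reaches half of its change at 41% of the stretch of the path in which the bonds change, and C2-C9 reaches half of its change at 64% of that stretch. The blind forecast that C2-C3 would change before C2-C9 along the path holds: along the path C2-C9 lags behind C2-C3. For the new bond the calculation adds that along the path C5-C2 changes before C2-C9.

What about the shape of the whole path? The blind forecast that the path would run in two stages does not hold: the path runs in one stage.

Finally, look at the distances from C2 to its old ring partners near the product end, where the alkene and the new small ring are parting: 98% into the stretch of the path in which the bonds change, the electronic energy at B3LYP-D3(BJ)/def2-SVP in the gas phase stands at 56.4 kcal/mol above the minimum at the reactant end of the path; C5-C2 is 1.39 Å long (bond order 1.07), C2-C3 is 2.54 Å long (0.05), C2-C9 is 2.39 Å long (0.10).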